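The question is how high the barrier of the step `O=[C:4]=[CH:3]F.CC(C)(C)C[CH:2]=[O:6]>>CC(C)(C)C[C@H:2]1[C@H:3](F)[C:4](=O)[O:6]1` stands, how long the two forming bonds are at the transition state, and where on the path that transition state lies.

The forecaster could see the structures, the bonds that change, the level and the medium, and it saw no number of the calculation. Partner A is `O=[C:4]=[CH:3]F`, which bears C3 and C4, and partner B is `CC(C)(C)C[CH:2]=[O:6]`, which bears C2 and O6. C3 carries the fluorine, C4 is the central carbon of the ketene, C2 is the aldehyde carbon with its neopentyl group, and O6 is the aldehyde oxygen. Two bonds form, C3-C2 and C4-O6. C3-C4 drops to a single bond, and C2-O6 drops to a single bond. In the product a four-membered ring holds three carbons and one oxygen.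

The forecaster reasoned that fluorine on C3 would draw electrons by induction. It reasoned that this should make C4 more electrophilic and damp the nucleophilicity of C3. The forecaster expected O6 to be the best nucleophile present, with its lone pair aimed at C4. C4-O6 should therefore be fairly short at the transition state, and C3-C2 should stay at a long distance. The forecaster judged that this uncatalysed step should not be easy, and that the aldehyde would be only mildly activated. It expected part of the cost of the closing ring to fall on the transition state. The forecaster concluded that these costs would set the barrier above the complex of the partners. The forecaster concluded that a transition state with one bond advanced and the other just begun should sit central on the path.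

Now the calculation. The path runs in one stage, and the saddle point has a single imaginary frequency of 311i cm-1. The optimised structure has a C3-C2 distance of 2.49 Å at the transition state. The forecast of 2.25 Å for C3-C2 was 0.24 Å too short. The same structure has a C4-O6 distance of 1.76 Å. The forecast of 1.85 Å for C4-O6 was 0.09 Å too long, which counts as a hit. For scale, the ring closes with a C3-C2 distance of 1.54 Å at the product end of the path and a C4-O6 distance of 1.37 Å.

How far have the bonds come? By bond order is meant the Wiberg bond order in the IAO basis, by charge the IAO charge, at B3LYP-D3(BJ)/def2-SVP. The saddle point carries a bond order of 0.21 for C3-C2 at the transition state and a bond order of 0.45 for C4-O6. The two double bonds of the partners stand there with a bond order of 1.40 for C3-C4 and a bond order of 1.49 for C2-O6. C3-C2 has made 22% of its change in bond order, and C4-O6 has made 39% of its change in bond order. On average the two forming bonds stand at 31% of their change in bond order, with a synchronicity of 0.72 at the transition state. The blind forecast that the transition state would be central does not hold: the saddle point is early.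

What remains is the energy. The level is ωB97M-V/def2-TZVP//B3LYP-D3(BJ)/def2-SVP in the gas phase and the energies are given in electronic energy, unless something else is named; a barrier is counted from the complex of the two partners. The closed ring stands at the end of the path with a reaction energy in electronic energy between the minima at the two ends of the path at ωB97M-V/def2-TZVP//B3LYP-D3(BJ)/def2-SVP in the gas phase that comes to -39.3 kcal/mol. On the way there, the electronic distortion energy of partner A at B3LYP-D3(BJ)/def2-SVP in the gas phase, 16.8 kcal/mol, is larger than that of partner B, 3.4 kcal/mol. Against this stands an electronic interaction energy of -13.8 kcal/mol between the two distorted partners at the transition state at B3LYP-D3(BJ)/def2-SVP in the gas phase. With the saddle point and the minima on both sides kept as optimised at B3LYP-D3(BJ)/def2-SVP, the barrier in electronic energy above the complex of the two partners in the gas phase comes to 15.0 kcal/mol at B3LYP-D3(BJ)/def2-SVP, 15.0 kcal/mol at B3LYP-D3(BJ)/def2-TZVP, 18.8 kcal/mol at M06-2X/6-311+G(d,p), 17.8 kcal/mol at ωB97X-D/6-311+G(d,p) and 17.0 kcal/mol at ωB97M-V/def2-TZVP. The blind forecast of 30.0 kcal/mol for the barrier in electronic energy above the complex of the two partners at ωB97M-V/def2-TZVP//B3LYP-D3(BJ)/def2-SVP in the gas phase was 13.0 kcal/mol too high.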